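A: What happens to the atoms in this step, and what does its barrier tell me about a further step of the same kind?

B: Start with the drawing, and look for the groups on the reacting atoms: `CC(C)/[CH:1]=[S+:6]/[O-:3].c1cc(C[C:5]#[CH:4])co1>>CC(C)[C@@H:1]1[S:6][O:3][C:5](Cc2ccoc2)=[CH:4]1`. As drawn, from left to right, this step is a 1,3-dipolar cycloaddition of a sulfine (a thiocarbonyl oxide) to an alkyne. This sulfine has two forms, and this step starts from the one with the larger group on carbon across from the oxygen; its barrier and reaction energy count from that form alone. In the sulfine, C1 carries one hydrogen and an isopropyl group and is double-bonded to S6, which has a formal positive charge; S6 also holds O3, which has a formal negative charge. In the alkyne, C4 is the end carbon and carries one hydrogen. Its partner C5 carries a methylene group, and that methylene links the triple bond to a furan ring. Two bonds form: C1-C4 joins the sulfine carbon to the hydrogen-bearing alkyne carbon, and O3-C5 joins the oxygen to the alkyne carbon with the methylene group. C1-S6 drops to a single bond. C4-C5, triple in the alkyne, is a double bond in the product. The product as drawn has no formal charges. Its new ring runs through C1, S6, O3, C5 and C4, and C1 is a stereocentre there. The zero of every barrier is the separated molecules; the geometries are those optimised in the gas phase, and a solvent model enters by single-point energies on them; every barrier here is an electronic energy at B3LYP-D3(BJ)/def2-SVP. For this step a barrier of 9.4 kcal/mol in the gas phase stands beside one of 11.0 kcal/mol in a conductor-like polarizable continuum model of toluene; the shift with the change of medium is +1.6 kcal/mol. Across the 695 steps counted in this class, eight of ten shifts lie from +0.9 kcal/mol to +2.3 kcal/mol, around a median of +1.7 kcal/mol; this step, itself counted, lies within that span. If a further step of this class is in question, the barrier in the conductor-like model of toluene is estimated as the one in the gas phase plus 1.7 kcal/mol; the margin on that is 0.8 kcal/mol (so far does the span reach from its median); such a margin leaves the continuum model's own error aside. Taking this step as the case, 9.4 kcal/mol plus 1.7 kcal/mol is 11.1 kcal/mol; the barrier computed in the conductor-like model of toluene is 11.0 kcal/mol, a distance of 0.1 kcal/mol, inside the margin; with nothing added the gap would be 1.6 kcal/mol. Oxidised sulfur needs a larger basis than def2-SVP. B3LYP-D3(BJ)/def2-SVP puts this step's gas-phase barrier too low: on the same geometries ωB97M-V/def2-TZVP gives 19.8 kcal/mol.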